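In `CC[CH:9]=[C:5]=O.C1C[CH:3]=[CH:1]1>>CC[C@@H:9]1[C:5](=O)[C@H:1]2CC[C@@H:3]12`, an ethyl group and one hydrogen sit on C9 of the ketene, and C9 is doubly bonded to C5, which bears a doubly bonded oxygen and no hydrogen. In the partner, cyclobutene, C1 and C3 are the two doubly bonded ring carbons. Each of them bears one hydrogen and one ring methylene group, and the two methylene groups are bonded to each other, so the ring has four members.

The step drawn here, read from left to right, is a [2+2] cycloaddition of a ketene with an alkene to a cyclobutanone.

Two bonds form, and each joins one molecule to the other. C9-C3 forms between the ketene carbon that bears the ethyl group and one of the alkene carbons. C5-C1 forms between the ketene carbon that bears the oxygen and the other alkene carbon. C9-C5 drops to a single bond, and C1-C3 drops to a single bond. The bond from C5 to oxygen is drawn double on both sides of the arrow. No bond is drawn as breaking, and every atom of the two molecules stands in the product. The ethyl group and the two ring methylene groups are drawn unchanged.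

New in the product is a second four-membered ring of C9, C5, C1 and C3, which shares C1 and C3 with the ring of the cyclobutene. C5 is now a ring carbonyl carbon, C9 bears the ethyl group and one hydrogen beside its two ring bonds, and C1 and C3 each bear one hydrogen and three ring bonds. C9, C1 and C3 are drawn as stereocentres.

Counted from the separated molecules; in this class two molecules meet at the saddle point; all at B3LYP-D3(BJ)/def2-SVP in the gas phase, the geometries and harmonic frequencies too. Zero-point energy is what a molecule's vibrations keep at absolute zero; a barrier takes in its change from starting point to saddle point. In electronic energy 19.8 kcal/mol, with zero-point energy 21.3 kcal/mol: this reaction's correction comes to +1.5 kcal/mol. In the 86 reactions counted for this class the median correction is +1.4 kcal/mol, four in five from +0.9 kcal/mol to +1.9 kcal/mol. Among these reactions a correction of +1.4 kcal/mol brought the electronic barrier to the one with zero-point energy, within a margin of 0.5 kcal/mol, in at least four cases in five. Here: 19.8 kcal/mol plus 1.4 kcal/mol makes 21.2 kcal/mol, against 21.3 kcal/mol computed: 0.1 kcal/mol apart, inside the margin.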